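A: What happens to the bonds when this cyanate turns into the isocyanate, and in what order?

B: Here is the step as drawn: `O=[N+]([O-])c1cccc(/[CH:7]=[CH:2]\[CH2:8][O:6][C:9]#[N:3])c1>>O=[N+]([O-])c1cccc([C@@H:7]([N:3]=[C:9]=[O:6])[CH:2]=[CH2:8])c1`. On the left, C7 carries an aromatic ring, which bears a nitro group meta to the chain, and C7 is double-bonded to C2. C2 is joined to C8, a methylene carbon, and C8 carries O6. O6 is bonded to C9, and C9 is triple-bonded to N3, which makes up the cyano group on oxygen. On the right, C7 keeps the aromatic ring and C2 and now also carries N3, so it bears four different groups, counting its hydrogen. C2 is double-bonded to C8, a methylene end, and N3 is double-bonded to C9, which is double-bonded to O6.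

The step drawn here, read from left to right, is a [3,3]-sigmatropic rearrangement of an allylic cyanate or thiocyanate to an isocyanate or isothiocyanate.

Read the chain atom by atom: N3, C9, O6, C8, C2, C7. Its two ends are the atoms that bond, and the bond that breaks stands in its middle. So N3-C7 forms and O6-C8 breaks. In the same step, C9-O6 rises to a double bond, C8-C2 rises to a double bond and C2-C7 drops to a single bond. At the transition state the reacting atoms form a ring of six atoms. What remains open is where on the path that transition state lies, how high it stands, and how N3-C7 and O6-C8 are timed against each other.

From here on, energies are given in electronic energy at B3LYP-D3(BJ)/def2-SVP in the gas phase, unless something else is named, and a barrier is counted from the minimum at the reactant end of the path. Throughout, the bond orders are of Wiberg's kind, in the IAO basis.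

Now take N3-C7 and O6-C8. 24% of the way along the stretch of the path in which the bonds change the electronic energy at B3LYP-D3(BJ)/def2-SVP in the gas phase lies 13.4 kcal/mol above the minimum at the reactant end of the path; N3-C7 measures 2.57 Å (bond order 0.12), O6-C8 measures 1.96 Å (0.41).

Where does the transition state lie? The transition state is reached at 29% of the stretch of the path in which the bonds change. How high does it stand? The calculation gives a barrier of 13.7 kcal/mol at B3LYP-D3(BJ)/def2-SVP in the gas phase, in electronic energy, above the minimum at the reactant end of the path. Next to it stands a barrier of 19.1 kcal/mol at ωB97M-V/def2-TZVP//B3LYP-D3(BJ)/def2-SVP in the gas phase, in electronic energy, above the minimum at the reactant end of the path.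

How far have the two bonds come there? The two forming and breaking bonds have made 38% of their change in bond order at the transition state, on average: by that measure (under 40% early, over 60% late) it is early; where it lies on the way, in per cent of the stretch, is another measure.

Do N3-C7 and O6-C8 change together, or one after the other? Along the path N3-C7 lags behind O6-C8. Bond by bond, O6-C8 has made half of its change by 23% of the stretch of the path in which the bonds change, and N3-C7 has made half of its change by 63% of that stretch.

Then take N3-C7 and O6-C8 once more. 97% of the way along the stretch of the path in which the bonds change the electronic energy at B3LYP-D3(BJ)/def2-SVP in the gas phase lies 15.3 kcal/mol below the minimum at the reactant end of the path; N3-C7 measures 1.52 Å (bond order 0.88), O6-C8 measures 2.83 Å (0.01). From the point at 97% of that stretch the energy has 13.1 kcal/mol yet to fall to the minimum at the product end of the path. The step has a -28.4 kcal/mol reaction energy at B3LYP-D3(BJ)/def2-SVP in the gas phase, in electronic energy, between the minima at the two ends of the path.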